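In the reaction `CN1[CH2:6][CH:9]=[C:5](C(C)(C)C)[CH2:7]1>>Cn1[cH:6][cH:9][c:5](C(C)(C)C)[cH:7]1.[H][H]`, H6-H7 forms. In the same step, H6-C6 breaks and C7-H7 breaks. As drawn, from left to right, this step is a loss of dihydrogen from a five-membered ring (a 1,4-elimination across the ring). The reactant `CN1[CH2:6][CH:9]=[C:5](C(C)(C)C)[CH2:7]1` has a ring of five atoms: the nitrogen, C6, C9, C5 and C7, in that order around the ring. The nitrogen carries a methyl group and is bonded to both C6 and C7. These two carbons are the methylene positions of the ring, each with two hydrogens: H6 is one of the pair on C6, and H7 is one of the pair on C7. The remaining ring carbons, C9 and C5, share the one carbon-carbon double bond of the reactant. C9 bears one hydrogen; C5 bears a tert-butyl group and no hydrogen. The carbon chain of the ring runs C6, C9, C5, C7, so the two departing hydrogens stand at its two ends, and the double bond occupies its middle. The bonding along this chain changes in the same step: C9-C5 drops to a single bond, C6-C9 rises to a double bond, and C5-C7 rises to a double bond. The methyl group and the tert-butyl group carry no bond that changes. One molecule gives two. H6 and H7 leave joined as dihydrogen, `[H][H]`, and the new ring `Cn1[cH:6][cH:9][c:5](C(C)(C)C)[cH:7]1` is a pyrrole in which C6 and C7 each bear one hydrogen. B3LYP-D3(BJ)/def2-SVP, gas phase, for energies, geometries and harmonic frequencies alike; in this class one molecule passes through the saddle point, and both barriers count from the reactant at its lowest located minimum. Vibrations keep half a quantum each even at absolute zero: the zero-point energy; its change on the way to the saddle point goes into the barrier. 45.6 kcal/mol in electronic energy, 41.0 kcal/mol with zero-point energy: a correction of -4.6 kcal/mol. Four in five of 159 counted reactions of the class show a correction from -5.1 kcal/mol to -4.5 kcal/mol, median -4.6 kcal/mol. What to try on a further reaction of the class: take off 4.6 kcal/mol, allow a margin of 0.5 kcal/mol; at least four cases in five stayed inside that. Here: 45.6 kcal/mol less 4.6 kcal/mol leaves 41.0 kcal/mol, against 41.0 kcal/mol computed: 0.0 kcal/mol apart, inside the margin.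

How often such an estimate holds was counted on some computed cases of the class; for further cases it may hold less often.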